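Fork to keep straight: the same starting structures on both paths, and what differs is which end of one molecule goes to which carbon of the other. One starting molecule is `[CH:4]#[N+:1][CH2-:8]`, a three-atom chain running C4, N1, C8, with a formal plus charge on N1 and a formal minus charge on C8. C4 carries one hydrogen, C8 carries two. The other is `C1C[CH:2]=[C:7](C2OCCO2)C1`, a five-membered carbon ring with a C7-C2 double bond. C2 carries one hydrogen. C7 carries a second ring of five atoms, two of them oxygens, joined through the carbon that stands between those oxygens. The two carbons of the double bond carry different groups, and the two ends of the chain do too. That leaves two pairings.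

Path 2 is drawn as `[CH:4]#[N+:1][CH2-:8].C1C[CH:2]=[C:7](C2OCCO2)C1>>C1C[C@@H:2]2[CH2:8][N:1]=[CH:4][C@:7]2(C2OCCO2)C1`: C4-C7 forms and C8-C2 forms. Path 1 is drawn as `[CH:4]#[N+:1][CH2-:8].C1C[CH:2]=[C:7](C2OCCO2)C1>>C1C[C@@H:2]2[CH:4]=[N:1][CH2:8][C@:7]2(C2OCCO2)C1`: C4-C2 forms and C8-C7 forms. Two bonds form on each path, and C7-C2 drops to a single bond on each. Path 2 ends at `[CH:4]1=[N:1][CH2:8][C@H:2]2CCC[C@@:7]12C1OCCO1`, with C4 bonded to the carbon that bears the oxygen ring. Path 1 ends at `[CH:4]1=[N:1][CH2:8][C@:7]2(C3OCCO3)CCC[C@H:2]12`, with C8 bonded to that carbon. Each product holds a new five-membered ring fused to the old one, with a carbon-nitrogen double bond inside it.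

Open questions: how far have the new bonds come at each transition state, does one bond of a pair run ahead of the other, how high is each barrier, and is there any gap between the two?

Bond changes come first. By bond order is meant the Wiberg bond order in the IAO basis, at B3LYP-D3(BJ)/def2-SVP. Taking the branch that puts C4 on C7: C4-C7 has made 21% of its change in bond order at the transition state of path 2, and C8-C2 has made 22% of its change in bond order. Now the branch that puts C4 on C2: C4-C2 has made 25% of its change in bond order at the transition state of path 1, and C8-C7 has made 22% of its change in bond order.

Next, the heights. What follows is electronic energy at ωB97M-V/def2-TZVP on geometries from B3LYP-D3(BJ)/def2-SVP in the gas phase, with each barrier counted from the separated molecules, wherever nothing else is named. Both paths start from one pair of molecules, and their barriers can go side by side: the barrier in electronic energy above the separated molecules at ωB97M-V/def2-TZVP//B3LYP-D3(BJ)/def2-SVP in the gas phase on path 2, 7.4 kcal/mol, and that on path 1, 7.3 kcal/mol, are about the same. How wide is the gap between them? The barrier in electronic energy above the separated molecules at ωB97M-V/def2-TZVP//B3LYP-D3(BJ)/def2-SVP in the gas phase of path 1 and that of path 2 lie 0.1 kcal/mol apart, which counts as about the same. For the verdict, path 1 and path 2 lie too close to name a winner.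

What sets the two transition states apart? The two paths are about the same in the mean share of their change in bond order that the two forming bonds have made and the synchronicity, all at the transition state. The difference left to note is in the atom pairings, and the labels are easy to swap in these notes. C7 pairs with C4 on path 2 and with C8 on path 1. C2 pairs with C8 on path 2 and with C4 on path 1.

Does either pairing let one new bond run ahead of its partner? C8-C2 and C4-C7 are about equally far along at the transition state of path 2, and at the transition state of path 1, C4-C2 and C8-C7 are about equally far along. Where along the way do these saddle points sit? The transition state is early in both paths.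

Then the product side of the fork: the reaction energy in electronic energy between the separate, relaxed molecules of the two sides at ωB97M-V/def2-TZVP//B3LYP-D3(BJ)/def2-SVP in the gas phase on path 1, -79.8 kcal/mol, is lower than that on path 2, -78.6 kcal/mol. One last look at the barriers, for my own reference: the barrier in electronic energy above the separated molecules at B3LYP-D3(BJ)/def2-SVP in the gas phase on path 2, 4.2 kcal/mol, and that on path 1, 3.9 kcal/mol, are about the same.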